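`CC(=O)N(C)[CH:2]=[CH2:4].C[C:1](=[O:6])[O:3][OH:8]`

C4-O8, C2-O8 and H8-O6 have to be made; O8-H8 and O8-O3 have to be broken. The alkene partner is `[CH2:4]=[CH:2]N(C)C(C)=O`, an amide whose nitrogen carries a methyl group, an acetyl group and a vinyl group, with C2 on the nitrogen and C4 at the methylene end. The oxidant is `C[C:1](=[O:6])[O:3][OH:8]`, in which C1 carries a methyl group and the carbonyl oxygen O6, and a chain runs from C1 through O3 and O8 to the hydrogen H8.

On the drawn structures, O8 ends up bridging C2 and C4. That gives `CC(=O)N(C)[C@@H:2]1[CH2:4][O:8]1`, whose ring has three atoms. H8 moves over to O6, and what remains of the oxidant is `C[C:1](=[O:3])[OH:6]`. C4-C2 drops to a single bond, C1-O6 drops to a single bond, and O3-C1 rises to a double bond. The two carbons of the double bond differ: C2 holds the nitrogen and one hydrogen, while C4 holds two hydrogens. So the two new carbon-oxygen bonds are different bonds, and each deserves its own look.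

As somebody planning this oxidation, I have two things to ask. Where along the path does the transition state lie? And do these bonds change together, or one after the other?

To follow the path I need distances, bond orders and energies. The level is B3LYP-D3(BJ)/def2-SVP in the gas phase and the energies are given in electronic energy, unless something else is named; a barrier is counted from the complex of the two partners. By bond order is meant the Wiberg bond order in the IAO basis.

Start near the reactant end and look at where O8 stands in the calculation: its distance to each alkene carbon, its links to H8 and O3, and the gap between H8 and O6. 2% into the stretch of the path in which the bonds change, the electronic energy at B3LYP-D3(BJ)/def2-SVP in the gas phase stands at 12.0 kcal/mol above the complex of the two partners; C4-O8 is 2.36 Å long (bond order 0.07), C2-O8 is 2.63 Å long (0.03), H8-O6 is 1.75 Å long (0.10), O8-H8 is 0.99 Å long (0.75), O8-O3 is 1.52 Å long (0.88).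

Now for the top of the climb. How far along is it, and what does it cost? The transition state lies at 22% of the stretch of the path in which the bonds change, and judged by how far the bond changes have come, the transition state is early. The calculation gives the step a barrier in electronic energy above the complex of the two partners at B3LYP-D3(BJ)/def2-SVP in the gas phase that comes to 19.7 kcal/mol. Beside it stands a second computed figure, a barrier in electronic energy above the complex of the two partners at ωB97M-V/def2-TZVP//B3LYP-D3(BJ)/def2-SVP in the gas phase that comes to 29.1 kcal/mol.

The next stop on the path calls for another look at O8, at what it shares with C4 and C2 on one side and with O3 and H8 on the other. 25% into the stretch of the path in which the bonds change, the electronic energy at B3LYP-D3(BJ)/def2-SVP in the gas phase stands at 19.5 kcal/mol above the complex of the two partners; C4-O8 is 1.96 Å long (bond order 0.42), C2-O8 is 2.38 Å long (0.12), H8-O6 is 1.66 Å long (0.14), O8-H8 is 1.00 Å long (0.73), O8-O3 is 1.88 Å long (0.45).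

That leaves the order of events. Which of the two ring bonds comes in ahead? Along the path C2-O8 lags behind C4-O8. In terms of progress, C4-O8 reaches half of its change at 28% of the stretch of the path in which the bonds change. For the other ring bond, C2-O8 reaches half of its change at 79% of that stretch.

And how does the peroxide link compare with the hydrogen on its way to O6? O8-O3 reaches half of its change at 23% of that stretch, and along the path O8-H8 lags behind O8-O3. The hydrogen has one bond to lose and one to gain. Along the path H8-O6 and O8-H8 change together, and H8-O6 reaches half of its change at 74% of the stretch of the path in which the bonds change.

How does the whole path look from end to end? The path runs in two stages through a single transition state, with no minimum between them.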